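`C[C@:3]1(C(F)(F)F)[CH:2]=[CH:9][C:1]1=O`

What is left of the C1-C3 bond at the saddle point of this step? The step as drawn is `C[C@:3]1(C(F)(F)F)[CH:2]=[CH:9][C:1]1=O>>C/[C:3](C(F)(F)F)=[CH:2]\[CH:9]=[C:1]=O`. As drawn, from left to right, this step is an electrocyclic ring opening of a cyclobutenone to a vinylketene.

The reactant is a four-membered ring with a carbonyl group in it. Read round the ring, it runs C3, C2, C9, C1. C3 carries a methyl group and a trifluoromethyl group, C1 carries the carbonyl oxygen, and C2 and C9 share the ring's carbon-carbon double bond. Comparing the two sides, one bond breaks: C1-C3. The drawn product also shows that C2-C3 rises to a double bond, C1-C9 rises to a double bond, and C9-C2 drops to a single bond.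

What has to be known? How long is the breaking bond at the saddle point, how much bond order remains there, and do the neighbouring bonds shift with it? Does charge pass between C1 and C3 as they part?

Start with the distance. The calculation has C1-C3 measuring 1.59 Å at the reactant end of the path and C1-C3 measuring 2.14 Å at the transition state. The next thing to ask is how much bonding remains. Charges are IAO charges and bond orders are Wiberg bond orders in the IAO basis, at B3LYP-D3(BJ)/def2-SVP. The breaking bond has a C1-C3 bond order of 0.38 at the transition state, and C1-C3 has made 60% of its change in bond order. What of the other three bonds? The saddle point carries a C1-C9 bond order of 1.32, a C2-C3 bond order of 1.29 and a C9-C2 bond order of 1.46. How do these changes run along the path? Along the path the bonds change in one stage. And where between reactant and product does the saddle point lie? The saddle point is late.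

Now the charges on the parting pair. The optimised reactant has 0.38 e on C1 at the reactant end of the path and -0.06 e on C3. The transition state has 0.41 e on C1 at the transition state and -0.13 e on C3.

Only now the energy. The setting, unless another is named: electronic energy, ωB97M-V/def2-TZVP//B3LYP-D3(BJ)/def2-SVP, the gas phase; a barrier is measured from the reactant at its lowest located minimum. How high is the climb to that saddle point? The computed path has a barrier in electronic energy above the reactant at its lowest located minimum at ωB97M-V/def2-TZVP//B3LYP-D3(BJ)/def2-SVP in the gas phase that comes to 30.1 kcal/mol. And where does the step end, relative to the reactant? The step closes with a reaction energy of -4.8 kcal/mol in electronic energy between the reactant and the product, each at its lowest located minimum at ωB97M-V/def2-TZVP//B3LYP-D3(BJ)/def2-SVP in the gas phase.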